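I begin with the ring of atoms in which the bonds change, and I read it from the reaction as drawn: `FC(F)(F)c1ccc([C:5]([O:9][CH2:8][CH:3]=[CH2:2])=[NH:4])cc1>>FC(F)(F)c1ccc([C:5](=[O:9])[NH:4][CH2:2][CH:3]=[CH2:8])cc1`. At the saddle point, the reacting atoms form a ring of six: N4, C5, O9, C8, C3, C2, and back to N4. The ring is a chair. Now the drawn bonds. On the left, O9 holds C8, and N4 is double-bonded to C5. On the right, N4 holds C2. So N4-C2 forms and O9-C8 breaks. I read the rest the same way. C5-O9 rises to a double bond. N4-C5 drops to a single bond. C8-C3 rises to a double bond. C3-C2 drops to a single bond. The aryl group with its trifluoromethyl substituent stands on C5 on both sides. I leave it there.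

The step drawn here, read from left to right, is a [3,3]-sigmatropic rearrangement of an allylic imidate to an amide (the Overman type).

I have the step. The saddle point and the minima on both sides were optimised at B3LYP-D3(BJ)/def2-SVP. Every other level here is a single point on those geometries. What is still open? How high is the barrier at the geometry's own level? What does each other level give for this same saddle point? What is the reaction energy at each? How far does each barrier lie from the geometry's own number? I take these in that order.

Unless something else is named, barriers are counted from the reactant at its lowest located minimum and given in electronic energy, in the gas phase, at B3LYP-D3(BJ)/def2-SVP. For this saddle point, I write down a barrier of 34.4 kcal/mol in electronic energy above the reactant at its lowest located minimum at B3LYP-D3(BJ)/def2-SVP in the gas phase. The next single point gives a barrier of 33.2 kcal/mol in electronic energy above the reactant at its lowest located minimum at B3LYP-D3(BJ)/6-31G(d)//B3LYP-D3(BJ)/def2-SVP in the gas phase. Another single point returns a barrier of 40.6 kcal/mol in electronic energy above the reactant at its lowest located minimum at ωB97X-D/def2-SVP//B3LYP-D3(BJ)/def2-SVP in the gas phase. The last one brings a barrier of 39.5 kcal/mol in electronic energy above the reactant at its lowest located minimum at ωB97X-D/def2-TZVP//B3LYP-D3(BJ)/def2-SVP in the gas phase.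

Now the two ends of the path. I set the amide against the imidate and keep the same order. The calculation starts with a reaction energy of -20.8 kcal/mol in electronic energy between the reactant and the product, each at its lowest located minimum at B3LYP-D3(BJ)/def2-SVP in the gas phase. Next I note a reaction energy of -18.6 kcal/mol in electronic energy between the reactant and the product, each at its lowest located minimum at B3LYP-D3(BJ)/6-31G(d)//B3LYP-D3(BJ)/def2-SVP in the gas phase. Then comes a reaction energy of -22.1 kcal/mol in electronic energy between the reactant and the product, each at its lowest located minimum at ωB97X-D/def2-SVP//B3LYP-D3(BJ)/def2-SVP in the gas phase. I close this list with a reaction energy of -20.0 kcal/mol in electronic energy between the reactant and the product, each at its lowest located minimum at ωB97X-D/def2-TZVP//B3LYP-D3(BJ)/def2-SVP in the gas phase.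

One question remains, the distance of each barrier from the geometry's own number. I go through the levels once again. In electronic energy in the gas phase, the change from B3LYP-D3(BJ)/def2-SVP to B3LYP-D3(BJ)/6-31G(d)//B3LYP-D3(BJ)/def2-SVP lowers the barrier, counted from the reactant at its lowest located minimum, by 1.2 kcal/mol. Next, in electronic energy in the gas phase, the change from B3LYP-D3(BJ)/def2-SVP to ωB97X-D/def2-SVP//B3LYP-D3(BJ)/def2-SVP raises the barrier, counted from the reactant at its lowest located minimum, by 6.2 kcal/mol. And for the last one, in electronic energy in the gas phase, the change from B3LYP-D3(BJ)/def2-SVP to ωB97X-D/def2-TZVP//B3LYP-D3(BJ)/def2-SVP raises the barrier, counted from the reactant at its lowest located minimum, by 5.1 kcal/mol.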